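The forecaster could see the two reactants, the product, the list of bonds that change, the level of theory and the medium; it saw no number of the calculation. The reaction is `C[CH:9]=[O:4].C/[CH:7]=[CH:1]\N>>C[CH:9]1[O:4][CH:7](C)[CH:1]1N`. The aldehyde `C[CH:9]=[O:4]` and the amino-substituted alkene `C/[CH:7]=[CH:1]\N` give one molecule, `C[CH:9]1[O:4][CH:7](C)[CH:1]1N`. Between reactants and product two bonds are made: C9-C1 forms and O4-C7 forms. C1-C7 drops to a single bond, and C9-O4 drops to a single bond. The four reacting atoms, C9, O4, C7 and C1, make up the four-membered ring of the product, and C1 bears the amino group while C7 and C9 each bear a methyl group.

The forecaster reasoned that an even closure of such a ring is disfavoured by orbital symmetry, so that the transition state should be uneven in its two new bonds. It reasoned that the nitrogen lone pair would support positive character on the amino-bearing carbon, that the methyl group would do the same on the neighbouring alkene carbon, and that the oxygen would take up the negative charge. The carbon-carbon bond was therefore expected to be the more developed of the two, and the carbon-oxygen contact was expected to be the wider and weaker one. For the barrier the forecaster argued that the aldehyde is unactivated, that the amino group should donate weakly in this orientation, that a small ring has to be closed and that a charge-separated transition state would find no support in the gas phase. The forecaster judged that one bond partly made beside one only engaged should place the transition state as central.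

Now the saddle point itself. In geometry the calculation gives C9-C1 at 1.81 Å and O4-C7 at 2.21 Å at the transition state. For what follows, the charges are IAO charges and the bond orders are of Wiberg's kind, in the IAO basis, at B3LYP-D3(BJ)/def2-SVP on the data set's geometries. By that scheme the calculation finds a C9-C1 bond order of 0.58 at the transition state and an O4-C7 bond order of 0.33. The two former double bonds show a C1-C7 bond order of 1.19 and a C9-O4 bond order of 1.27. On how far each new bond has come: C9-C1 has made 61% of its change in bond order, and O4-C7 has made 35% of its change in bond order. As an overall figure, on average the two forming bonds stand at 48% of their change in bond order. The charges come out as O4 with a charge of -0.61 e and C9 with a charge of 0.22 e.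

The question that remains is how high this saddle point stands. On the convention: barriers are counted from the separate reactants, each as the data set optimised it on its own; unless something else is named they are given in electronic energy, in the gas phase, at B3LYP-D3/TZVP. The energies are the RGD1 data set's own, at B3LYP-D3/TZVP; the set assigned the saddle point to this reaction with a trained classifier and reports no path followed from it at a DFT level; bond orders and charges are ours, at B3LYP-D3(BJ)/def2-SVP on the data set's geometries. The calculation gives a barrier in electronic energy at B3LYP-D3/TZVP in the gas phase (above the separate reactants, each as the data set optimised it on its own) that comes to 59.1 kcal/mol. Between the two sides it gives a 0.4 kcal/mol reaction energy in electronic energy at B3LYP-D3/TZVP in the gas phase (between the molecules of the two sides, each as the data set optimised it on its own). For the way back it gives a reverse barrier of 58.7 kcal/mol in electronic energy at B3LYP-D3/TZVP in the gas phase (above the product as the data set optimised it on its own).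

The verdicts are taken item by item. On the carbon-carbon distance: the blind forecast of 2.05 Å for C9-C1 at the transition state was 0.24 Å too long. On the oxygen-carbon distance: the forecast of 2.45 Å for O4-C7 was 0.24 Å too long. On the position of the saddle point: the blind forecast that the transition state would be central holds: this is a central transition state. On the energy: the blind forecast of 28.0 kcal/mol for the barrier in electronic energy at B3LYP-D3/TZVP in the gas phase (above the separate reactants, each as the data set optimised it on its own) was 31.1 kcal/mol too low.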